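Look at the two molecules in front of you. You have an azide, `COC(=O)[N:5]=[N+:9]=[N-:8]`, and an alkyne, `c1ccc(C[C:7]#[CH:3])nc1`, and both paths start from exactly these two structures. What differs between the paths is the pairing of their ends.

Begin with the azide. Three nitrogens stand in a row: N5 carries the methoxycarbonyl group, N9 stands in the middle, and N8 is the terminal atom. Now the alkyne. C3 is the terminal carbon and carries a hydrogen, while C7 carries the methylene group that links the triple bond to the pyridine ring.

What has to happen? The two ends of the azide must each bond to one carbon of the alkyne, and a ring closes. Both products hold a five-membered ring of three nitrogens and two carbons. Try it yourself: put your finger on N5 and ask which alkyne carbon it reaches.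

If it reaches C7, you are on the substituted carbon at substituted nitrogen path, `COC(=O)[N:5]=[N+:9]=[N-:8].c1ccc(C[C:7]#[CH:3])nc1>>COC(=O)[n:5]1[n:9][n:8][cH:3][c:7]1Cc1ccccn1`: N5-C7 forms and N8-C3 forms. If it reaches C3, you are on the substituted carbon at terminal nitrogen path, `COC(=O)[N:5]=[N+:9]=[N-:8].c1ccc(C[C:7]#[CH:3])nc1>>COC(=O)[n:5]1[n:9][n:8][c:7](Cc2ccccn2)[cH:3]1`: N5-C3 forms and N8-C7 forms. Notice that both paths use the same four atoms as bond ends, N5, N8, C3 and C7, and the pairing alone is swapped. No atom leaves, and neither drawing breaks a bond. N9 and N8 stay bonded to each other, and so do C3 and C7, as links of the new ring.

Now compare the two products. In `COC(=O)n1nncc1Cc1ccccn1` the ring carbon with the methylene group is bonded directly to the ring nitrogen with the methoxycarbonyl group. In `COC(=O)n1cc(Cc2ccccn2)nn1` the ring carbon with the hydrogen stands between those two atoms.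

That leaves several questions open. How far have the new bonds come at each transition state? How high is each barrier? How evenly do the two bonds of a pair grow?

To follow the bonds you need a yardstick: by bond order is meant the Wiberg bond order in the IAO basis, at B3LYP-D3(BJ)/def2-SVP. Take the substituted carbon at substituted nitrogen path and look at its pair of new bonds. N5-C7 has covered 21% of the way to its product bond order at the transition state of the substituted carbon at substituted nitrogen path, and N8-C3 has covered 26% of the way to its product bond order.

Now turn to the substituted carbon at terminal nitrogen path, with its swapped pairing. N5-C3 has covered 23% of the way to its product bond order at the transition state of the substituted carbon at terminal nitrogen path, and N8-C7 has covered 24% of the way to its product bond order.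

How high does each transition state stand? For the energies from here on, the level is ωB97M-V/def2-TZVP//B3LYP-D3(BJ)/def2-SVP in the gas phase, the energies are given in electronic energy and a barrier is counted from the separated molecules, unless something else is named. Set the two paths side by side, and you find that the barrier in electronic energy above the separated molecules at ωB97M-V/def2-TZVP//B3LYP-D3(BJ)/def2-SVP in the gas phase on the substituted carbon at terminal nitrogen path, 21.4 kcal/mol, and that on the substituted carbon at substituted nitrogen path, 21.1 kcal/mol, are about the same. Put as a gap, the barrier in electronic energy above the separated molecules at ωB97M-V/def2-TZVP//B3LYP-D3(BJ)/def2-SVP in the gas phase of the substituted carbon at substituted nitrogen path and that of the substituted carbon at terminal nitrogen path lie 0.3 kcal/mol apart, which counts as about the same.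

And the verdict? The substituted carbon at substituted nitrogen path and the substituted carbon at terminal nitrogen path lie too close to name a winner.

What about the transition states themselves? Start with the distance the forming bonds have travelled: the mean share of their change in bond order that the two forming bonds have made at the transition state of the substituted carbon at terminal nitrogen path, 23%, and that at the transition state of the substituted carbon at substituted nitrogen path, 23%, are about the same. Where on the path does that place them? The transition state is early in both paths.

How evenly do the bonds of each pair grow? The synchronicity at the transition state of the substituted carbon at substituted nitrogen path, 0.89, is smaller than that at the transition state of the substituted carbon at terminal nitrogen path, 0.98. And what about the pair N8-C7 and N5-C3? At the transition state of the substituted carbon at terminal nitrogen path, N8-C7 and N5-C3 are about equally far along.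

Now go to the other end of each path, the two rings you compared a moment ago. The reaction energy in electronic energy between the separate, relaxed molecules of the two sides at ωB97M-V/def2-TZVP//B3LYP-D3(BJ)/def2-SVP in the gas phase on the substituted carbon at terminal nitrogen path, -67.6 kcal/mol, and that on the substituted carbon at substituted nitrogen path, -67.0 kcal/mol, are about the same.

Finally, take the same two transition states once more, with the energies from the geometry optimisation, and judge for yourself: the barrier in electronic energy above the separated molecules at B3LYP-D3(BJ)/def2-SVP in the gas phase on the substituted carbon at terminal nitrogen path, 14.6 kcal/mol, is higher than that on the substituted carbon at substituted nitrogen path, 13.3 kcal/mol.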